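Which bonds have to be made and broken in `C[Si-:1](C)[S@H+:2]CCc1ccc(F)cc1>>C[SiH:1](C)[S:2]CCc1ccc(F)cc1`, and what barrier does that step carry?

Si1-H2 has to be made and S2-H2 has to be broken. As drawn, from left to right, this step is a shift of a hydrogen from sulfur to silicon in the Lewis adduct of a silylene with a single thiol molecule, the second half of the insertion into the S-H bond, computed in the gas phase.

Let us take the reactant atom by atom. Si1 carries two methyl groups and a formal negative charge, and its third bond runs to S2. S2 carries a formal positive charge and has three partners: Si1, H2 and a methylene carbon. That methylene carbon starts a two-carbon chain, and the chain ends at a six-membered benzene ring with a fluorine atom para to the chain. H2 is the one hydrogen on S2, and Si1 bears no hydrogen in the reactant. In the product, the former H2 stands on Si1, which has four partners: the two methyl carbons, S2 and the former H2. S2 has two partners, Si1 and the methylene carbon. Neither atom bears a formal charge in the product, while in the reactant the two formal charges cancel. H2 passes from S2 to Si1 within one molecule, and no second molecule takes part.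

All barriers rest on electronic energies from B3LYP-D3(BJ)/def2-SVP; a barrier is counted from the reactant at its lowest located minimum; a solvent model enters by single points alone, on the geometries optimised in the gas phase. For this step a barrier of 9.2 kcal/mol in the gas phase stands beside one of 10.9 kcal/mol in a conductor-like polarizable continuum model of toluene; the shift with the change of medium is +1.7 kcal/mol. Across the 141 steps counted in this class, the barrier shifts by a median of +2.0 kcal/mol, in eight of ten steps by +1.5 kcal/mol to +2.4 kcal/mol; this step belongs to those counted and lies within that span. For a further step that belongs to this class, its barrier in the gas phase plus 2.0 kcal/mol stands for the one in the conductor-like model of toluene; the margin on that is 0.5 kcal/mol, the span's greatest distance from the median; the margin takes up the spread of the shift: how near a continuum model comes to a real solvent is another matter. This step's barrier by the rule is 9.2 kcal/mol plus 2.0 kcal/mol, which is 11.2 kcal/mol, while the conductor-like model of toluene gives 10.9 kcal/mol, and that leaves 0.3 kcal/mol, inside the margin; had nothing been added, 1.7 kcal/mol would lie between the two.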